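The drawing `CC[C:6]#[N+:5][CH2-:2].CCO[C:3]#[CH:4]>>CCO[C:3]1=[CH:4][CH2:2][N:5]=[C:6]1CC` places an ethyl group on C6 of the nitrile ylide, next to the central nitrogen N5, which bears the formal positive charge. The other end of the ylide, C2, is a methylene carbon with two hydrogens and the formal negative charge. In the alkyne, an ethoxy group stands on C3, and C4 bears a single hydrogen. Two bonds form, C6-C3 and C2-C4, and the product is a ring of five atoms: C3, C4, C2, N5 and C6. In that ring the ethoxy-bearing C3 is bonded to the ethyl-bearing C6, and C4, with its hydrogen, is bonded to the methylene carbon C2. The product is drawn without formal charges.

As drawn, from left to right, this step is a 1,3-dipolar cycloaddition of a nitrile ylide to an alkyne.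

The saddle point of this step and the minima on both sides were optimised at B3LYP-D3(BJ)/def2-SVP, and every other level discussed here is a single point on those geometries. How high is the barrier at the level of the geometry, and what does each of the other levels give for the same saddle point? What reaction energy belongs to each level?

The setting, unless another is named: electronic energy, B3LYP-D3(BJ)/def2-SVP, the gas phase, with a barrier measured from the separated molecules. The calculation finds a barrier of 4.5 kcal/mol in electronic energy above the separated molecules at B3LYP-D3(BJ)/def2-SVP in the gas phase for this saddle point. A single point on the same structures yields a barrier of 8.3 kcal/mol in electronic energy above the separated molecules at B3LYP/6-31G(d)//B3LYP-D3(BJ)/def2-SVP in the gas phase. Next comes a barrier of 7.3 kcal/mol in electronic energy above the separated molecules at M06-2X/def2-TZVP//B3LYP-D3(BJ)/def2-SVP in the gas phase. Two further single points remain, and they share one functional while differing in basis set. One of them gives a barrier of 7.5 kcal/mol in electronic energy above the separated molecules at ωB97X-D/6-311+G(d,p)//B3LYP-D3(BJ)/def2-SVP in the gas phase. The other gives a barrier of 8.5 kcal/mol in electronic energy above the separated molecules at ωB97X-D/def2-TZVP//B3LYP-D3(BJ)/def2-SVP in the gas phase.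

Now the whole step, from the two reactants to the ring. For this change the calculation arrives at a reaction energy of -102.7 kcal/mol in electronic energy between the separate, relaxed molecules of the two sides at B3LYP-D3(BJ)/def2-SVP in the gas phase. Single points on the same minima then supply a reaction energy of -101.0 kcal/mol in electronic energy between the separate, relaxed molecules of the two sides at B3LYP/6-31G(d)//B3LYP-D3(BJ)/def2-SVP in the gas phase. Next stands a reaction energy of -101.2 kcal/mol in electronic energy between the separate, relaxed molecules of the two sides at M06-2X/def2-TZVP//B3LYP-D3(BJ)/def2-SVP in the gas phase. The remaining two single points supply a reaction energy of -106.6 kcal/mol in electronic energy between the separate, relaxed molecules of the two sides at ωB97X-D/6-311+G(d,p)//B3LYP-D3(BJ)/def2-SVP in the gas phase and a reaction energy of -105.3 kcal/mol in electronic energy between the separate, relaxed molecules of the two sides at ωB97X-D/def2-TZVP//B3LYP-D3(BJ)/def2-SVP in the gas phase.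

How far does each barrier lie from the one at the level of the geometry? The comparison speaks of this one saddle point alone, and it gives no ranking of the levels. Taking them in the same order, in electronic energy in the gas phase, the change from B3LYP-D3(BJ)/def2-SVP to B3LYP/6-31G(d)//B3LYP-D3(BJ)/def2-SVP raises the barrier, counted from the separated molecules, by 3.8 kcal/mol. For the second single point, in electronic energy in the gas phase, the change from B3LYP-D3(BJ)/def2-SVP to M06-2X/def2-TZVP//B3LYP-D3(BJ)/def2-SVP raises the barrier, counted from the separated molecules, by 2.8 kcal/mol. For the third, in electronic energy in the gas phase, the change from B3LYP-D3(BJ)/def2-SVP to ωB97X-D/6-311+G(d,p)//B3LYP-D3(BJ)/def2-SVP raises the barrier, counted from the separated molecules, by 3.0 kcal/mol. For the fourth, in electronic energy in the gas phase, the change from B3LYP-D3(BJ)/def2-SVP to ωB97X-D/def2-TZVP//B3LYP-D3(BJ)/def2-SVP raises the barrier, counted from the separated molecules, by 4.0 kcal/mol.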